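`FC(F)(F)[C:3]([CH:4]=[CH2:1])=[CH2:2].C[C:7](C)=[CH:8][N+](=O)[O-]`

Which bonds have to be made, and which broken? Look for C1-C7 and C2-C8 in the step as drawn: `FC(F)(F)[C:3]([CH:4]=[CH2:1])=[CH2:2].C[C:7](C)=[CH:8][N+](=O)[O-]>>C[C:7]1(C)[CH2:1][CH:4]=[C:3](C(F)(F)F)[CH2:2][C@@H:8]1[N+](=O)[O-]`. Both are new: C1-C7 forms and C2-C8 forms. Nothing is broken outright. Look at the old double bonds: C7-C8 drops to a single bond, C1-C4 drops to a single bond, and C3-C2 drops to a single bond, while C4-C3 rises to a double bond. What carries the substituents? C3 bears the trifluoromethyl group, C7 its two methyl groups, and C8 the nitro group. In the product, C1, C4, C3, C2, C8 and C7 make up a six-membered ring.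

The step drawn here, read from left to right, is a Diels-Alder reaction. The saddle point and the minima on both sides were optimised at B3LYP-D3(BJ)/def2-SVP. At that saddle point the reacting atoms form a ring of six atoms, and its shape is endo. Every other level you meet here is a single point on those optimised structures. How high is this saddle point, then, and how far does the number differ from level to level? The setting, unless another is named: electronic energy, B3LYP-D3(BJ)/def2-SVP, the gas phase, with a barrier measured from the separated molecules.

Take the shifts first. On the first single point, with B3LYP-D3(BJ)/def2-SVP as the reference, B3LYP/6-31G(d)//B3LYP-D3(BJ)/def2-SVP gives a barrier, counted from the separated molecules, that is 12.0 kcal/mol higher, in electronic energy in the gas phase. Now for the second single point: with B3LYP-D3(BJ)/def2-SVP as the reference, M06-2X/6-311+G(d,p)//B3LYP-D3(BJ)/def2-SVP gives a barrier, counted from the separated molecules, that is 3.6 kcal/mol higher, in electronic energy in the gas phase. For the third, with B3LYP-D3(BJ)/def2-SVP as the reference, M06-2X/def2-TZVP//B3LYP-D3(BJ)/def2-SVP gives a barrier, counted from the separated molecules, that is 6.1 kcal/mol higher, in electronic energy in the gas phase.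

And the barriers themselves? The optimised structures give a 14.3 kcal/mol barrier above the separated molecules, in electronic energy at B3LYP-D3(BJ)/def2-SVP in the gas phase. The first single point yields a 26.3 kcal/mol barrier above the separated molecules, in electronic energy at B3LYP/6-31G(d)//B3LYP-D3(BJ)/def2-SVP in the gas phase. From the second you read a 17.9 kcal/mol barrier above the separated molecules, in electronic energy at M06-2X/6-311+G(d,p)//B3LYP-D3(BJ)/def2-SVP in the gas phase. The third comes out with a 20.4 kcal/mol barrier above the separated molecules, in electronic energy at M06-2X/def2-TZVP//B3LYP-D3(BJ)/def2-SVP in the gas phase.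

Now compare the two ends of the step, the product `CC1(C)CC=C(C(F)(F)F)C[C@@H]1[N+](=O)[O-]` against the reactants `C=CC(=C)C(F)(F)F` and `CC(C)=C[N+](=O)[O-]`. What does each level say here? The geometry's own level has a reaction energy of -49.1 kcal/mol between the separate, relaxed molecules of the two sides, in electronic energy at B3LYP-D3(BJ)/def2-SVP in the gas phase. The first single point yields a reaction energy of -38.0 kcal/mol between the separate, relaxed molecules of the two sides, in electronic energy at B3LYP/6-31G(d)//B3LYP-D3(BJ)/def2-SVP in the gas phase. The second comes out with a reaction energy of -51.3 kcal/mol between the separate, relaxed molecules of the two sides, in electronic energy at M06-2X/6-311+G(d,p)//B3LYP-D3(BJ)/def2-SVP in the gas phase. Finally, the third has a reaction energy of -48.2 kcal/mol between the separate, relaxed molecules of the two sides, in electronic energy at M06-2X/def2-TZVP//B3LYP-D3(BJ)/def2-SVP in the gas phase.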